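What can be read off the drawings before any energy is known? The dipole `[CH2:6]=[N+:3]=[N-:1]` has a methylene end, C6, and a terminal nitrogen, N1, with N3 between them. Its partner `C[C:7]1=[CH:2]C1` is a ring of three carbons that contains the double bond C7-C2; C7 bears a methyl group and C2 a hydrogen. In the product `C[C@@:7]12[CH2:6][N:3]=[N:1][C@@H:2]1C2` the bonds C6-C7 and N1-C2 are new bonds, and C7-C2 and C6-N3 each drop to a single bond. At the saddle point the reacting atoms form a ring of five atoms.

How high should the climb be? The forecaster reasoned that a double bond inside so small a ring is high in energy and would be reached by the dipole at small distortion cost. It reasoned that the barrier should therefore lie below that of an ordinary terminal alkene. The methyl group on C7 was thought to give two opposing effects that would cancel. For the reaction energy, the forecaster argued that turning two pi bonds into two sigma bonds should release a great deal. It expected an extra release from opening the ring's double bond, which the fused product would partly take back.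

Which convention has to be fixed before a number means anything? Here it is: what follows is electronic energy at ωB97M-V/def2-TZVP on geometries from B3LYP-D3(BJ)/def2-SVP in the gas phase wherever nothing else is named, with each barrier counted from the separated molecules. The calculation then finds a 12.6 kcal/mol barrier in electronic energy above the separated molecules at ωB97M-V/def2-TZVP//B3LYP-D3(BJ)/def2-SVP in the gas phase. On that height, the blind forecast of 7.0 kcal/mol for the barrier in electronic energy above the separated molecules at ωB97M-V/def2-TZVP//B3LYP-D3(BJ)/def2-SVP in the gas phase was 5.6 kcal/mol too low. The blind forecast of -62.0 kcal/mol for the reaction energy in electronic energy between the separate, relaxed molecules of the two sides at ωB97M-V/def2-TZVP//B3LYP-D3(BJ)/def2-SVP in the gas phase was exactly right, which counts as a hit.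

What becomes of the same saddle point in other kinds of energy? With vibrations included at their lowest level, going from electronic energy to electronic energy with zero-point energy at B3LYP-D3(BJ)/def2-SVP in the gas phase raises the barrier, counted from the separated molecules, by 1.7 kcal/mol. One kind further, going from electronic energy to enthalpy at B3LYP-D3(BJ)/def2-SVP in the gas phase moves the barrier, counted from the separated molecules, by 0.8 kcal/mol, which counts as about the same. Then comes the free energy: going from electronic energy to free energy (harmonic, 1 atm) at B3LYP-D3(BJ)/def2-SVP in the gas phase raises the barrier, counted from the separated molecules, by 13.2 kcal/mol.

Do the softest vibrations need care? In the treatment after Grimme each vibration's entropy lies between that of a harmonic oscillator and that of a free rotor, closer to the rotor the softer the vibration, while zero-point energy and enthalpy stay harmonic. Treated so, the step has a 25.8 kcal/mol barrier in free energy (low modes after Grimme, 1 atm) above the separated molecules at ωB97M-V/def2-TZVP//B3LYP-D3(BJ)/def2-SVP in the gas phase.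

Which standard state is meant? With the other one, the computed value is a 23.9 kcal/mol barrier in free energy (harmonic, 1 M) above the separated molecules at ωB97M-V/def2-TZVP//B3LYP-D3(BJ)/def2-SVP in the gas phase.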